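`CC/[CH:2]=[CH:4]/[CH:9]=[CH2:1].O=C1OC(=O)[CH:7]=[CH:3]1`

Two bonds have to be made: C1-C3 forms and C2-C7 forms. No bond breaks outright. I check that against the drawn structures. The diene is `CC/[CH:2]=[CH:4]/[CH:9]=[CH2:1]`, with C1 as its methylene end and C2 as the end that carries the ethyl group. The other molecule is `O=C1OC(=O)[CH:7]=[CH:3]1`, a ring of five atoms that holds C3 and C7 next to its carbonyl groups. C1-C9 drops to a single bond. C4-C2 drops to a single bond. C3-C7 drops to a single bond. C9-C4 rises to a double bond. That gives me `CC[C@H:2]1[CH:4]=[CH:9][CH2:1][C@@H:3]2C(=O)OC(=O)[C@H:7]12`, with a new carbocycle joined to the anhydride ring along C3-C7.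

Now the saddle point. The reacting atoms form a ring of six atoms there, and the approach is exo. I note where the geometries come from: the saddle point and the minima on both sides were optimised at B3LYP-D3(BJ)/def2-SVP in the gas phase. Every other level is a single point on those structures.

What do I want to know? How high is the barrier at the geometry's own level? What do the other levels make of it? I need a convention before any energy: unless something else is named, an energy here is an electronic energy at B3LYP-D3(BJ)/def2-SVP in the gas phase, and a barrier is counted from the separated molecules.

I start with the geometry's own level. The calculation finds a barrier of 5.6 kcal/mol in electronic energy above the separated molecules at B3LYP-D3(BJ)/def2-SVP in the gas phase. For the whole reaction it comes with a -44.9 kcal/mol reaction energy in electronic energy between the separate, relaxed molecules of the two sides at B3LYP-D3(BJ)/def2-SVP in the gas phase.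

Next level by name. The single points yield a barrier of 6.9 kcal/mol in electronic energy above the separated molecules at PBE0-D3(BJ)/def2-TZVP//B3LYP-D3(BJ)/def2-SVP in the gas phase. As for the shift, in electronic energy in the gas phase, the change from B3LYP-D3(BJ)/def2-SVP to PBE0-D3(BJ)/def2-TZVP//B3LYP-D3(BJ)/def2-SVP raises the barrier, counted from the separated molecules, by 1.3 kcal/mol. The reaction itself has a -47.7 kcal/mol reaction energy in electronic energy between the separate, relaxed molecules of the two sides at PBE0-D3(BJ)/def2-TZVP//B3LYP-D3(BJ)/def2-SVP in the gas phase.

One level remains. Here I get a barrier of 13.9 kcal/mol in electronic energy above the separated molecules at ωB97X-D/def2-TZVP//B3LYP-D3(BJ)/def2-SVP in the gas phase. The two sides of the reaction are separated by a -45.3 kcal/mol reaction energy in electronic energy between the separate, relaxed molecules of the two sides at ωB97X-D/def2-TZVP//B3LYP-D3(BJ)/def2-SVP in the gas phase. Against the geometry's own level, in electronic energy in the gas phase, the change from B3LYP-D3(BJ)/def2-SVP to ωB97X-D/def2-TZVP//B3LYP-D3(BJ)/def2-SVP raises the barrier, counted from the separated molecules, by 8.3 kcal/mol.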